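On seeing `N=[C:9]=[CH2:5].C=[CH:2][C:6](C)(N)[OH:7]>>[H]/N=[C:9](/[CH3:5])[CH:2]=C.C[C:6](N)=[O:7]`, the forecaster thought of a group transfer through a ring of six atoms. Partner A is `C=[CH:2][C:6](C)(N)[OH:7]`, which bears C2, C6, O7 and H7, and partner B is `[CH2:5]=[C:9]=N`, which bears C5 and C9. Read off the drawing, C6 carries a methyl group, an amino group, the hydroxyl oxygen O7 and C2, and C2 is the inner carbon of a vinyl group. In partner B, C9 stands between the nitrogen and the methylene end C5, with a double bond to each. Going round the ring gives H7, O7, C6, C2, C9, C5 and back to H7. The changes can be read straight from the two sides of the arrow: O7-H7 breaks, C5-H7 forms, C6-C2 breaks and C9-C2 forms, so two bonds form and two break. C6-O7 rises to a double bond and C5-C9 drops to a single bond. On the right stand a molecule with C6 as a carbonyl carbon and a molecule in which C5 has become a methyl group on C9.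

The forecaster judged C9 to be electron-poor and C5 to be electron-rich, so partner B should take the carbon at C9 and the proton at C5. The amino group on C6 was thought to push electron density into the developing carbonyl. C2 was mistakenly thought to bear a vinyl group that weakens C6-C2, but C2 is itself a vinyl carbon, so that bond is vinylic and has no allylic weakening. The forecaster expected products far more stable than the partners, so the step should run strongly downhill. It reasoned that such a step should have a barrier below that of a neutral cleavage of an unactivated alcohol. It judged that a carbon-carbon bond must still stretch, so the barrier should stay clear of tiny. The forecaster guessed its height above the complex from that reasoning. The forecaster pictured an early transition state. The proton should have only begun to move, with O7-H7 stretched modestly and C5-H7 still long. The carbon-carbon bonds should still look like those of the reactants.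

Now the calculation, one bond at a time. For the hydrogen on the move, the two structures to compare carry an O7-H7 distance of 0.97 Å at the reactant end of the path and an O7-H7 distance of 1.40 Å at the transition state. The forecast of 1.18 Å for O7-H7 came out 0.22 Å too short. The carbon that receives this hydrogen is C5, with a C5-H7 distance of 1.10 Å at the product end of the path and a C5-H7 distance of 1.23 Å at the transition state. The forecast of 1.45 Å for C5-H7 came out 0.22 Å too long. Then the carbon skeleton. The forming bond has a C9-C2 distance of 1.49 Å at the product end of the path and a C9-C2 distance of 2.02 Å at the transition state. The breaking one has a C6-C2 distance of 1.52 Å at the reactant end of the path and a C6-C2 distance of 1.63 Å at the transition state.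

The motion across the saddle point is next: the structure has a single imaginary frequency of 864i cm-1. O7-H7 makes up 56% of the stretching of the four forming and breaking bonds in the imaginary mode, and C5-H7 makes up 33% of the stretching of the four forming and breaking bonds in the imaginary mode. C9-C2 makes up 9% of the stretching of the four forming and breaking bonds in the imaginary mode, and C6-C2 makes up 2% of the stretching of the four forming and breaking bonds in the imaginary mode.

A note on definitions before going on: the charges are IAO charges and the bond orders are of Wiberg's kind, in the IAO basis, at B3LYP-D3(BJ)/def2-SVP. The bond order of C9-C2 at the transition state, 0.42, is smaller than that of C5-H7, 0.62, and the bond order of O7-H7 at the transition state, 0.28, is smaller than that of C6-C2, 0.82. Progress, bond by bond: O7-H7 has made 66% of its change in bond order at the transition state, and C5-H7 has made 65% of its change in bond order. On the carbon side, C9-C2 has made 41% of its change in bond order, and C6-C2 has made 16% of its change in bond order. On average the four forming and breaking bonds stand at 47% of their change in bond order, with a synchronicity of 0.74 at the transition state. The blind forecast that the transition state would be early does not hold: this is a central transition state. The breaking carbon-carbon bond is the one to ask about next. Along the path C5-H7 changes before C6-C2, and along the path O7-H7 changes before C6-C2. On the skeleton itself, along the path C6-C2 lags behind C9-C2.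

Frontier orbitals and charge flow come next. The gap from the HOMO of partner A to the LUMO of partner B at B3LYP-D3(BJ)/def2-SVP, 6.7 eV, and the gap from the HOMO of partner B to the LUMO of partner A at B3LYP-D3(BJ)/def2-SVP, 6.6 eV, are about the same. Partner A has taken up 0.07 e of charge at the transition state, and partner B has given up 0.07 e of charge at the transition state.

Energies at last. For these, barriers are counted from the complex of the two partners; unless something else is named they are given in electronic energy, in the gas phase, at ωB97M-V/def2-TZVP//B3LYP-D3(BJ)/def2-SVP. The saddle point splits into its two distorted partners: the 69.9 kcal/mol of electronic energy to distort partner A, the 32.9 kcal/mol of electronic energy to distort partner B and the electronic interaction energy of -51.7 kcal/mol between them add up to the barrier of 51.1 kcal/mol in electronic energy above the separated molecules at B3LYP-D3(BJ)/def2-SVP in the gas phase. The step as a whole comes with a -38.5 kcal/mol reaction energy in electronic energy between the minima at the two ends of the path at ωB97M-V/def2-TZVP//B3LYP-D3(BJ)/def2-SVP in the gas phase. The climb itself comes out as a barrier of 68.6 kcal/mol in electronic energy above the complex of the two partners at ωB97M-V/def2-TZVP//B3LYP-D3(BJ)/def2-SVP in the gas phase. The blind forecast of 22.0 kcal/mol for the barrier in electronic energy above the complex of the two partners at ωB97M-V/def2-TZVP//B3LYP-D3(BJ)/def2-SVP in the gas phase came out 46.6 kcal/mol too low.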